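Here are the groups around the reacting atoms, as drawn: `COC/[CH:1]=[CH:8]/[CH:4]=[CH2:5].C1COC([CH:6]=[O:7])O1>>COC[C@H:1]1[CH:8]=[CH:4][CH2:5][C@@H:6](C2OCCO2)[O:7]1`. The methoxymethyl group sits on C1, one end of the diene, and the other end, C5, is a plain methylene end. On the other partner the aldehyde carbon C6 carries a cyclic acetal, and O7 is the carbonyl oxygen. C5-C6 and C1-O7 are the new bonds. C6-O7, C8-C1 and C5-C4 each drop to a single bond, C4-C8 rises to a double bond, and O7 ends up in a six-membered ring.

As drawn, from left to right, this step is a hetero-Diels-Alder reaction of a diene with a heterodienophile.

The forecaster judged the methoxymethyl group a weak donor through its saturated carbon and expected little help for the diene from it. The acetal on C6 should make the carbonyl a somewhat better partner than a plain alkyl aldehyde, but the carbonyl should still be a poor partner for an unactivated diene. The forecaster reasoned that the strong, polar carbon-oxygen double bond would cost both partners a lot of distortion. The forecaster concluded that the barrier would lie above those of all-carbon cases. For the overall change, the forecaster reasoned that trading two pi bonds for two sigma bonds should release energy. It expected the lost diene conjugation and the strength of the carbonyl pi bond to temper that release.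

Now for the calculation. Energies are given in electronic energy at ωB97M-V/def2-TZVP//B3LYP-D3(BJ)/def2-SVP in the gas phase and a barrier is counted from the separated molecules, unless something else is named. The calculation gives the step a 15.6 kcal/mol barrier at ωB97M-V/def2-TZVP//B3LYP-D3(BJ)/def2-SVP in the gas phase, in electronic energy, above the separated molecules. On the height of the climb: the blind forecast of 28.0 kcal/mol for the barrier in electronic energy above the separated molecules at ωB97M-V/def2-TZVP//B3LYP-D3(BJ)/def2-SVP in the gas phase lies 12.4 kcal/mol over the calculated value.

That figure is only the starting entry, and other kinds of energy follow from it. The first correction is the vibration that every molecule keeps even when all heat is taken away. With zero-point energy included, the step has an 18.2 kcal/mol barrier at ωB97M-V/def2-TZVP//B3LYP-D3(BJ)/def2-SVP in the gas phase, in electronic energy with zero-point energy, above the separated molecules. Enthalpy brings a 17.0 kcal/mol barrier at ωB97M-V/def2-TZVP//B3LYP-D3(BJ)/def2-SVP in the gas phase, in enthalpy, above the separated molecules. Going to free energy, the climb is a 32.8 kcal/mol barrier at ωB97M-V/def2-TZVP//B3LYP-D3(BJ)/def2-SVP in the gas phase, in free energy (harmonic, 1 atm), above the separated molecules. Treating the low modes after Grimme gives a 33.1 kcal/mol barrier at ωB97M-V/def2-TZVP//B3LYP-D3(BJ)/def2-SVP in the gas phase, in free energy (low modes after Grimme, 1 atm), above the separated molecules. Changing the standard state leaves us with a 30.9 kcal/mol barrier at ωB97M-V/def2-TZVP//B3LYP-D3(BJ)/def2-SVP in the gas phase, in free energy (harmonic, 1 M), above the separated molecules. The same change with the Grimme treatment gives a 31.2 kcal/mol barrier at ωB97M-V/def2-TZVP//B3LYP-D3(BJ)/def2-SVP in the gas phase, in free energy (low modes after Grimme, 1 M), above the separated molecules.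

The count can also start somewhere else. From there the step shows an 18.6 kcal/mol barrier at ωB97M-V/def2-TZVP//B3LYP-D3(BJ)/def2-SVP in the gas phase, in electronic energy, above the complex of the two partners. The Grimme treatment from that same complex gives a 22.1 kcal/mol barrier at ωB97M-V/def2-TZVP//B3LYP-D3(BJ)/def2-SVP in the gas phase, in free energy (low modes after Grimme, 1 atm), above the complex of the two partners. Counted from the complex of the two partners the barrier in electronic energy at B3LYP-D3(BJ)/def2-SVP in the gas phase is 5.7 kcal/mol higher than counted from the separated molecules. The depth of the complex is no sharp number here: in a double-zeta basis close partners borrow each other's basis functions, and that lowers both the complex and the transition state by a few kcal/mol against the separated molecules.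

Now for where the step leads. The blind forecast of -20.0 kcal/mol for the reaction energy in electronic energy between the separate, relaxed molecules of the two sides at ωB97M-V/def2-TZVP//B3LYP-D3(BJ)/def2-SVP in the gas phase lies 13.7 kcal/mol over the calculated value. The step shows a reaction energy of -30.7 kcal/mol at ωB97M-V/def2-TZVP//B3LYP-D3(BJ)/def2-SVP in the gas phase, in electronic energy, between the minima at the two ends of the path. The calculation also gives a reaction energy of -33.7 kcal/mol at ωB97M-V/def2-TZVP//B3LYP-D3(BJ)/def2-SVP in the gas phase, in electronic energy, between the separate, relaxed molecules of the two sides.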